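Question: what does "the barrier" of the rearrangement `CO/[CH:2]=[CH:6]/[O:1][CH2:5][CH:9]=[CH2:8]>>CO[C@@H:2]([CH2:8][CH:9]=[CH2:5])[CH:6]=[O:1]` mean, and which numbers may be quoted for it?

Answer. Start with the reactant `CO/[CH:2]=[CH:6]/[O:1][CH2:5][CH:9]=[CH2:8]`. C2 bears a methoxy group and is doubly bonded to C6. C6 is attached to the ether oxygen O1, and O1 carries the allyl group, made up of the methylene C5, then C9, then the terminal methylene C8. The six atoms C2, C6, O1, C5, C9 and C8 form an open chain whose two ends are C2 and C8. In the product `CO[C@@H:2]([CH2:8][CH:9]=[CH2:5])[CH:6]=[O:1]` C2 is a stereocentre holding the methoxy group, the aldehyde carbon C6 and the new allyl chain. Reading one structure against the other gives the changes. C2-C8 forms. O1-C5 breaks. C6-O1 rises to a double bond, and C5-C9 rises to a double bond. C2-C6 drops to a single bond, and C9-C8 drops to a single bond. The reacting atoms form a ring of six at the transition state, and its shape is a chair.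

How high does this saddle point lie, from which starting point is the height counted, and what do other levels of theory give on the same geometry?

An energy needs a convention: the level is ωB97M-V/def2-TZVP//B3LYP-D3(BJ)/def2-SVP in the gas phase and the energies are given in electronic energy, unless something else is named; a barrier is counted from the reactant at its lowest located minimum. The calculation gives a 29.7 kcal/mol barrier in electronic energy above the reactant at its lowest located minimum at ωB97M-V/def2-TZVP//B3LYP-D3(BJ)/def2-SVP in the gas phase.

The starting point comes next. There is one molecule here, yet the path from the saddle point ends at a minimum of its own on the reactant side. Counted from there, the calculation gives a 28.0 kcal/mol barrier in electronic energy above the minimum at the reactant end of the path at ωB97M-V/def2-TZVP//B3LYP-D3(BJ)/def2-SVP in the gas phase.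

Then the level of theory, with the geometry kept as it is. Set side by side, the same saddle point gives a barrier in electronic energy above the reactant at its lowest located minimum in the gas phase of 23.3 kcal/mol at B3LYP-D3(BJ)/def2-SVP, 26.2 kcal/mol at PBE0-D3(BJ)/def2-SVP, 25.1 kcal/mol at PBE0-D3(BJ)/def2-TZVP, 30.6 kcal/mol at ωB97X-D/def2-SVP and 29.7 kcal/mol at ωB97M-V/def2-TZVP. Each can be set against the level of the geometry itself. According to the calculation, going from B3LYP-D3(BJ)/def2-SVP to PBE0-D3(BJ)/def2-SVP//B3LYP-D3(BJ)/def2-SVP, in electronic energy in the gas phase, raises the barrier by 2.9 kcal/mol. With the other basis set, going from B3LYP-D3(BJ)/def2-SVP to PBE0-D3(BJ)/def2-TZVP//B3LYP-D3(BJ)/def2-SVP, in electronic energy in the gas phase, raises the barrier by 1.7 kcal/mol. Finally, going from B3LYP-D3(BJ)/def2-SVP to ωB97X-D/def2-SVP//B3LYP-D3(BJ)/def2-SVP, in electronic energy in the gas phase, raises the barrier by 7.2 kcal/mol.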